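Notes on this one, reading the drawing for what sits at the reacting atoms: `FC(F)(F)C(F)(F)[C:4](COC/[CH:1]=[CH:9]/[CH:5]=[CH2:7])=[CH2:3]>>FC(F)(F)C(F)(F)[C@@:4]12COC[C@H:1]1[CH:9]=[CH:5][CH2:7][CH2:3]2`. As drawn, from left to right, this step is an intramolecular Diels-Alder reaction.

C4 carries a pentafluoroethyl group and a methylene bonded to the ether oxygen. On the far side of that oxygen stands another methylene, and this one is bonded to C1. C3 is a bare methylene end, double-bonded to C4. C1 has one hydrogen, C9 and C5 have one hydrogen each, and C7 is a methylene end.

The left side is one open-chain molecule. Its diene runs C1, C9, C5, C7, with double bonds at C9-C1 and C7-C5 and a single bond at C5-C9. Its other double bond is C3-C4, and a tether of three atoms, methylene, oxygen, methylene, links C4 to C1.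

The right side is also one molecule, now with two rings: a six-membered carbocycle fused to a five-membered ring that holds the oxygen.

Two new bonds appear on the product side: C7-C3 forms, and C1-C4 forms. C3-C4 drops to a single bond. C9-C1 drops to a single bond, C7-C5 drops to a single bond, and C5-C9 rises to a double bond.

The carbocycle consists of C1, C9, C5, C7, C3 and C4, and the rings meet at C1-C4. In the product, C4 is bonded to four carbons: C1, C3, the tether methylene and the pentafluoroethyl group. C1 keeps its hydrogen, and the drawing gives both C1 and C4 a defined configuration.

Electronic energies in the gas phase are used throughout; each reaction energy is taken between the reactant and the product, each at its lowest located minimum; the two levels differ in how the energy is computed, not in the structures: the geometries are those of B3LYP-D3(BJ)/def2-SVP. The reaction energy of this step is -27.2 kcal/mol at B3LYP-D3(BJ)/def2-SVP, -29.5 kcal/mol at ωB97M-V/def2-TZVP; the shift is -2.3 kcal/mol. Over 360 counted steps of this class, the shift has a median of -3.7 kcal/mol, eight of ten from -4.9 kcal/mol to -2.0 kcal/mol; among those counted, this step lies inside that span. With a further step of this class in hand, its reaction energy at B3LYP-D3(BJ)/def2-SVP less 3.7 kcal/mol stands for the one at ωB97M-V/def2-TZVP, allowing 1.7 kcal/mol (how far that span reaches from its median); such a margin covers the move from one level to the other and says nothing of the error left at the second. Applied to this step, the rule turns -27.2 kcal/mol into -30.9 kcal/mol (less 3.7 kcal/mol); the value computed at ωB97M-V/def2-TZVP is -29.5 kcal/mol; the two values lie 1.4 kcal/mol apart, inside the margin.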